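2-furyl member: `C[C:7]([O:1][C@H:3](c1ccco1)[CH:5]=[CH2:9])=[CH2:2]>>C[C:7](=[O:1])[CH2:2][CH2:9]/[CH:5]=[CH:3]/c1ccco1`. Propanoyl member: `CCC(=O)[C@H:3]([CH:5]=[CH2:9])[O:1][C:7](C)=[CH2:2]>>CCC(=O)/[CH:3]=[CH:5]/[CH2:9][CH2:2][C:7](C)=[O:1]`. Taken from left to right as drawn, the one reaction is a Claisen-type [3,3]-sigmatropic rearrangement of an allyl vinyl or allyl aryl ether, sulfide or amine and so is the other.

One swap separates the two: the 2-furyl member has a furan ring on C3, joined through the ring carbon next to the ring oxygen, and the propanoyl member has a propanoyl group on C3, joined through its carbonyl carbon. Left-hand side, both reactions: an open-chain ether in which O1 links C3 to C7, C7 is double-bonded to C2 and carries a methyl group, and C3 also holds C5, which is double-bonded to C9. Right-hand side, both reactions: an open chain running from C7, now a ketone carbon, through C2, C9 and C5 to C3, with a trans double bond between C5 and C3. Bond changes, same for both: C2-C9 forms and O1-C3 breaks. C7-O1 rises to a double bond, and so does C3-C5. C2-C7 drops to a single bond, and so does C5-C9. Where the swapped group sits: right on C3, an atom whose bonds change, on both sides. On the left, C3 bonds to O1 and C5. On the right, C3 is an end of the new double bond.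

A reaction energy is, for both members, the difference between the reactant and the product, each at its lowest located minimum, left-hand side subtracted from right-hand side; the reaction energies compared are electronic ones, from the single level B3LYP-D3(BJ)/def2-SVP; which member has the lower, that is the more negative, reaction energy is said only for differences above 1.0 kcal/mol; structures are not part of the comparison: reactants and products are the gas-phase ones in both media. In the gas phase the reaction energy of the 2-furyl member is -27.4 kcal/mol and that of the propanoyl member -23.8 kcal/mol: the 2-furyl member is lower in reaction energy by 3.6 kcal/mol. For the reaction energy in a conductor-like polarizable continuum model of toluene the calculation returns -28.5 kcal/mol for the 2-furyl member and -25.6 kcal/mol for the propanoyl member: the 2-furyl member is lower in reaction energy by 2.9 kcal/mol. The propanoyl member's reaction energy less the 2-furyl member's equals the energy of an exchange on paper, in which the propanoyl member's reaction runs forwards and the 2-furyl member's backwards. Between the gas phase and the conductor-like model of toluene the shifts in reaction energy are -1.1 kcal/mol for the 2-furyl member, -1.8 kcal/mol for the propanoyl member; the difference was +3.6 kcal/mol and becomes +2.9 kcal/mol: a change of 0.7 kcal/mol. For this class the count runs over 1,477 pairs, which draw on 1,515 reactions: signs aside, the median is 0.6 kcal/mol for a reaction energy's shift and 0.3 kcal/mol for a difference's change, and 0.6 kcal/mol bounds the change in eight pairs out of ten; for the 1,083 pairs that can be ranked in the gas phase, the ranking in the conductor-like model of toluene is the same in 1,015, reversed in none and too close to call in 68; this pair was itself counted. In the case of one more pair from this class, the difference in the gas phase is kept as the estimate in the conductor-like model of toluene, with 0.6 kcal/mol either way covering eight cases out of ten; the ranking is kept in 1,015 of 1,083 ranked pairs; single reaction energies are shifted at least twice as much, 0.6 kcal/mol against 0.3 kcal/mol in the median; the counts compare one setting with the other and give no verdict on the continuum model. For this pair the rule is off by 0.7 kcal/mol, a miss outside the 0.6 kcal/mol that covers eight pairs in ten; and the 2-furyl member keeps the lower reaction energy from the gas phase to the conductor-like model of toluene.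

How often such an estimate holds was counted on some computed cases of the class; for further cases it may hold less often.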